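How high is the barrier of this step? Take the drawing first, an aryl thiophene aldehyde meeting an iridium hydride complex: `Fc1ccccc1-c1ccsc1[CH:5]=[O:3].[IrH+:6]<-1<-2<-3<-45(<-[NH:7](C)CC[O:1]5)<-[c]5(C)[c]1([c-]2(C)[c]4([c]53C)C)C>>Fc1ccccc1-c1ccsc1[CH2:5][OH:3].[Ir+:6]<-1<-2<-3<-45([N:7](CC[O:1]5)C)<-[c]5(C)[c]4(C)[c-]1([c]2([c]35C)C)C`

The step is the reduction of a carbonyl group by an iridium hydride and the amine bound beside it. Arrows mark ligand atoms that lend electrons to the metal, and neighbouring carbons with arrows are held side-on as one unit. Both energies and geometries come from OrbMol v2, which is a neural network potential. The ligands of Ir6 at the start include pentamethylcyclopentadienyl and an amino alkoxide. Reading the complex, Ir6 holds H6 directly, and N7, bonded to Ir6, carries H7 and a methyl group. An ethylene bridge joins N7 to O1, completing a chelate ring with Ir6. In the partner, C5 is doubly bonded to O3 and sits on a thiophene ring, which also bears a fluorophenyl group on the neighbouring ring carbon. The whole is neutral, as the charges drawn on the metal and on its ring cancel. The two molecules make up a single complex at the start and at the end.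

Which atom receives each hydrogen? As the drawing has it, C5-H6 and O3-H7 form, and Ir6-H6 and N7-H7 break.

The drawing leaves the path itself open. How far have H6 and H7 travelled at the saddle point? Is the path of each hydrogen straight or bent? Does the link between O3 and C5 change as they arrive? And does the chelate ring stay on the metal?

Before the step Ir6-H6 is 1.60 Å, at the saddle point 1.97 Å, and N7-H7 goes from 1.02 Å before the step to 1.12 Å at the saddle point. At the saddle point the hydride lies nearer to carbon than to the metal but still bridges both, and the proton is on the move. The angle Ir6-H6-C5 is 150° at the saddle point, and the angle N7-H7-O3 is 168° at the saddle. No length is given for O3-H7 at the saddle, where the method is less sure. C5-H6 runs from 1.20 Å in the transition state to 1.10 Å after the step, and after the step O3-H7 stands at 0.98 Å. O3-C5 passes from 1.21 Å before the step to 1.32 Å at the saddle and to 1.40 Å after the step. Ir6-N7 passes from 2.17 Å before the step to 2.11 Å in the transition structure and to 1.98 Å after the step, and Ir6-O1 runs from 2.06 Å before the step to 1.99 Å at the transition state and to 1.96 Å after the step.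

The energies come last. OrbMol v2 imitates ωB97M-V/def2-TZVPD, and a small network trained at that level on like steps corrected its electronic energies. Zero-point energy is missing from the electronic energies, and a hydrogen moves in this step. Gas-phase electronic energy is meant, counted from the first minimum. The step faces a 14.2 kcal/mol barrier, which answers the opening question. Only one starting arrangement and conformer of the partners was followed. The end minus the start is 0.2 kcal/mol, too little to call one the lower. This is a single step of the cycle, from a complex taken as formed.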